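What do we mean by "the barrier" of this step, when one saddle point seems to carry several numbers?

Start with the drawing: `Fc1ccc([N:1]=[N+:9]=[N-:4])cc1.CS(=O)(=O)[C:8](C)=[CH2:6]>>CS(=O)(=O)[C@:8]1(C)[N:4]=[N:9][N:1](c2ccc(F)cc2)[CH2:6]1`. In the azide, N1 carries the para-fluorophenyl ring and N9 stands between N1 and the terminal N4. In the alkene, C8 bears both the methylsulfonyl group and a methyl group, while C6 is a bare methylene end. Two new bonds form in the same step, N1-C6 and N4-C8. The product `C[C@]1(S(C)(=O)=O)CN(c2ccc(F)cc2)N=N1` holds them in a five-membered ring. The step drawn here, read from left to right, is a 1,3-dipolar cycloaddition of an azide to an alkene.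

One would expect the methylsulfonyl group on C8 to narrow the orbital gap between azide and alkene, and that should put the barrier somewhat below that of a plain alkene. The forecaster reasoned that the methyl group on C8 would partly offset this at the new N4-C8 bond. The forecaster reasoned that two pi bonds traded for two new single bonds would put the product below the reactants. It reasoned that the conjugation lost at N1 would temper this slightly.

Now we need a convention for the energies: here the level is ωB97M-V/def2-TZVP//B3LYP-D3(BJ)/def2-SVP in the gas phase, energies are told in electronic energy and a barrier is measured from the separated molecules, save where something else is named. The calculation finds a 16.9 kcal/mol barrier at ωB97M-V/def2-TZVP//B3LYP-D3(BJ)/def2-SVP in the gas phase, in electronic energy, above the separated molecules. For the climb itself, the blind forecast of 19.0 kcal/mol for the barrier in electronic energy above the separated molecules at ωB97M-V/def2-TZVP//B3LYP-D3(BJ)/def2-SVP in the gas phase turned out 2.1 kcal/mol too high.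

So where is the climb counted from? Move the zero and the same saddle point carries a 22.4 kcal/mol barrier at ωB97M-V/def2-TZVP//B3LYP-D3(BJ)/def2-SVP in the gas phase, in electronic energy, above the complex of the two partners. The gap between the two zeros can also be read at the geometry's own level. Counted from the complex of the two partners the barrier in electronic energy at B3LYP-D3(BJ)/def2-SVP in the gas phase is 8.8 kcal/mol higher than counted from the separated molecules. One caution: in a basis of this size each partner borrows the other's basis functions once the two are close, which lowers the complex and the transition state by a few kcal/mol against the separated molecules (basis-set superposition). That caution stays with those two zeros.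

Now vary the level of theory: the barrier in electronic energy above the separated molecules in the gas phase, always with the saddle point and the minima on both sides as optimised at B3LYP-D3(BJ)/def2-SVP, comes to 10.2 kcal/mol at B3LYP-D3(BJ)/def2-SVP, 19.0 kcal/mol at B3LYP/6-31G(d), 15.1 kcal/mol at PBE0-D3(BJ)/def2-TZVP, 15.0 kcal/mol at ωB97X-D/def2-SVP and 16.9 kcal/mol at ωB97M-V/def2-TZVP. Take the shifts one at a time. Set against B3LYP-D3(BJ)/def2-SVP, B3LYP/6-31G(d)//B3LYP-D3(BJ)/def2-SVP raises the barrier, counted from the separated molecules, by 8.8 kcal/mol; both barriers are in electronic energy in the gas phase. Next, set against B3LYP-D3(BJ)/def2-SVP, PBE0-D3(BJ)/def2-TZVP//B3LYP-D3(BJ)/def2-SVP raises the barrier, counted from the separated molecules, by 4.9 kcal/mol; both barriers are in electronic energy in the gas phase. Finally, set against B3LYP-D3(BJ)/def2-SVP, ωB97X-D/def2-SVP//B3LYP-D3(BJ)/def2-SVP raises the barrier, counted from the separated molecules, by 4.8 kcal/mol; both barriers are in electronic energy in the gas phase.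

Last comes the surrounding medium, with two continuum models for each of two solvents. The barrier, counted from the separated molecules, rises by 3.3 kcal/mol on the way from the gas phase into a conductor-like polarizable continuum model of acetonitrile, at B3LYP-D3(BJ)/def2-SVP, in electronic energy, while the barrier, counted from the separated molecules, rises by 1.6 kcal/mol on the way from the gas phase into the SMD (solvation model based on density) continuum model of acetonitrile, at B3LYP-D3(BJ)/def2-SVP, in electronic energy. The barrier, counted from the separated molecules, rises by 1.8 kcal/mol on the way from the gas phase into a conductor-like polarizable continuum model of toluene, at B3LYP-D3(BJ)/def2-SVP, in electronic energy, while the barrier, counted from the separated molecules, moves by 0.2 kcal/mol on the way from the gas phase into the SMD (solvation model based on density) continuum model of toluene, at B3LYP-D3(BJ)/def2-SVP, in electronic energy: the two values count as about the same.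

And where does the step lead? The path closes with a reaction energy of -26.9 kcal/mol at ωB97M-V/def2-TZVP//B3LYP-D3(BJ)/def2-SVP in the gas phase, in electronic energy, between the minima at the two ends of the path. The step shows a reaction energy of -23.6 kcal/mol at B3LYP-D3(BJ)/def2-SVP in the gas phase, in electronic energy, between the minima at the two ends of the path. The calculation adds a reaction energy of -32.4 kcal/mol at ωB97M-V/def2-TZVP//B3LYP-D3(BJ)/def2-SVP in the gas phase, in electronic energy, between the separate, relaxed molecules of the two sides. The blind forecast of -30.0 kcal/mol for the reaction energy in electronic energy between the separate, relaxed molecules of the two sides at ωB97M-V/def2-TZVP//B3LYP-D3(BJ)/def2-SVP in the gas phase turned out 2.4 kcal/mol too high.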